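The question is what barrier belongs to the step `FC(F)(F)[C:9]1=[CH:5][C@@H:3](c2ccccc2)[N:2]=[N:4][CH2:1]1>>FC(F)(F)[C:9](/[CH:5]=[CH:3]\c1ccccc1)=[CH2:1].[N:2]#[N:4]` and on what its number depends. C3 carries the phenyl group and is bonded to N2 and C5. C1 is a methylene end bonded to N4 and C9. C9 bears the trifluoromethyl group and has a double bond to C5, and N2 and N4 are joined by a double bond. The reactant `FC(F)(F)[C:9]1=[CH:5][C@@H:3](c2ccccc2)[N:2]=[N:4][CH2:1]1` is a six-membered ring. C3-N2 and C1-N4 break, which leaves `N#N` and the diene `[CH2:1]=[C:9](/[CH:5]=[CH:3]\c1ccccc1)C(F)(F)F`. C5-C9 drops to a single bond, C3-C5 rises to a double bond, C9-C1 rises to a double bond and N2-N4 rises to a triple bond. As drawn, from left to right, this step is a retro-Diels-Alder loss of dinitrogen from a 3,6-dihydropyridazine to a diene.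

The forecaster pictured both ring bonds breaking in one allowed six-electron process. It reasoned that benzylic character should develop at C3 and help the transition state. It expected the trifluoromethyl group on C9 to raise the barrier marginally. The forecaster argued that the very stable dinitrogen should carry the reaction energy. It expected added conjugation between the diene and the phenyl ring to help as well.

An energy needs a convention: the level is ωB97M-V/def2-TZVP//B3LYP-D3(BJ)/def2-SVP in the gas phase and the energies are given in electronic energy, unless something else is named; a barrier is counted from the reactant at its lowest located minimum. On that footing the calculation gives a barrier of 13.2 kcal/mol in electronic energy above the reactant at its lowest located minimum at ωB97M-V/def2-TZVP//B3LYP-D3(BJ)/def2-SVP in the gas phase. The blind forecast of 26.0 kcal/mol for the barrier in electronic energy above the reactant at its lowest located minimum at ωB97M-V/def2-TZVP//B3LYP-D3(BJ)/def2-SVP in the gas phase was 12.8 kcal/mol too high.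

Next comes the starting point of the count. The reactant end of the path is a starting point of its own, and from there the computed figure is a barrier of 13.2 kcal/mol in electronic energy above the minimum at the reactant end of the path at ωB97M-V/def2-TZVP//B3LYP-D3(BJ)/def2-SVP in the gas phase.

The level of theory is the next thing to vary. With the geometries kept, on the geometries optimised at B3LYP-D3(BJ)/def2-SVP, the saddle point's and those of the minima on both sides, the barrier in electronic energy above the reactant at its lowest located minimum in the gas phase comes to 8.9 kcal/mol at B3LYP-D3(BJ)/def2-SVP, 7.3 kcal/mol at B3LYP-D3(BJ)/def2-TZVP, 11.6 kcal/mol at M06-2X/def2-TZVP, 12.9 kcal/mol at PBE0-D3(BJ)/def2-SVP and 13.2 kcal/mol at ωB97M-V/def2-TZVP. Each shift below starts from the level of the optimisation. Going from B3LYP-D3(BJ)/def2-SVP to B3LYP-D3(BJ)/def2-TZVP//B3LYP-D3(BJ)/def2-SVP, in electronic energy in the gas phase, lowers the barrier, counted from the reactant at its lowest located minimum, by 1.6 kcal/mol. Going from B3LYP-D3(BJ)/def2-SVP to M06-2X/def2-TZVP//B3LYP-D3(BJ)/def2-SVP, in electronic energy in the gas phase, raises the barrier, counted from the reactant at its lowest located minimum, by 2.8 kcal/mol, and going from B3LYP-D3(BJ)/def2-SVP to PBE0-D3(BJ)/def2-SVP//B3LYP-D3(BJ)/def2-SVP, in electronic energy in the gas phase, raises the barrier, counted from the reactant at its lowest located minimum, by 4.0 kcal/mol.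

Solvent comes last, through two continuum models for each of two solvents. Going from the gas phase to a conductor-like polarizable continuum model of toluene at B3LYP-D3(BJ)/def2-SVP, in electronic energy, raises the barrier, counted from the reactant at its lowest located minimum, by 1.1 kcal/mol, and going from the gas phase to the SMD (solvation model based on density) continuum model of toluene at B3LYP-D3(BJ)/def2-SVP, in electronic energy, raises the barrier, counted from the reactant at its lowest located minimum, by 1.4 kcal/mol. In the same way, going from the gas phase to a conductor-like polarizable continuum model of acetonitrile at B3LYP-D3(BJ)/def2-SVP, in electronic energy, raises the barrier, counted from the reactant at its lowest located minimum, by 2.1 kcal/mol, and going from the gas phase to the SMD (solvation model based on density) continuum model of acetonitrile at B3LYP-D3(BJ)/def2-SVP, in electronic energy, raises the barrier, counted from the reactant at its lowest located minimum, by 2.7 kcal/mol.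

What remains is where the step leads. The path ends with a reaction energy of -37.0 kcal/mol in electronic energy between the minima at the two ends of the path at ωB97M-V/def2-TZVP//B3LYP-D3(BJ)/def2-SVP in the gas phase. The same path carries a reaction energy of -33.2 kcal/mol in electronic energy between the minima at the two ends of the path at B3LYP-D3(BJ)/def2-SVP in the gas phase. The step also has a reaction energy of -35.6 kcal/mol in electronic energy between the separate, relaxed molecules of the two sides at ωB97M-V/def2-TZVP//B3LYP-D3(BJ)/def2-SVP in the gas phase. The blind forecast of -42.0 kcal/mol for the reaction energy in electronic energy between the separate, relaxed molecules of the two sides at ωB97M-V/def2-TZVP//B3LYP-D3(BJ)/def2-SVP in the gas phase was 6.4 kcal/mol too low.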